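The forecaster could see the drawn structures and the bonds that change. It could see no number of the calculation. I start from the same drawing.

The step as drawn is `N#C[C:2]1=[C:6](C#N)[C@H:1]2[CH2:4][CH2:8][C@@H:3]1[CH:9]=[C:5]2c1ccc(Cl)cc1>>N#C[c:2]1[c:6](C#N)[cH:1][c:5](-c2ccc(Cl)cc2)[cH:9][cH:3]1.[CH2:4]=[CH2:8]`. As drawn, from left to right, this step is a retro-Diels-Alder loss of an alkene from a bicyclooctadiene to an arene.

I read the atoms one at a time. C1 and C3 are the bridgeheads. C4 and C8 form the saturated two-carbon bridge between them. C2 and C6 each carry a cyano group and share a drawn double bond. C5 carries the chlorophenyl group and shares a drawn double bond with C9. C1-C4 breaks. C3-C8 breaks. C4 and C8 leave as `C=C`. C1, C6, C2, C3, C9 and C5 stay as a ring, in `N#Cc1ccc(-c2ccc(Cl)cc2)cc1C#N`.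

Now I follow the forecaster. The forecaster reasoned that C1 and C3 would turn from tetrahedral to trigonal as the bonds stretched. It thought their p orbitals would join the two drawn double bonds. It reasoned that a benzene ring would result and that the product would be strongly stabilized. It expected the cyano groups and the aryl group to help the transition state through delocalization. The forecaster inferred that this stabilization would bring the barrier down. It inferred that such a product would pull the transition state early. It judged that C1 and C3 would differ slightly in their neighbours. It expected near-equal stretching of C1-C4 and C3-C8. It guessed C1-C4 to be slightly the longer, on the probably mistaken premise that the aryl-bearing neighbour C5 would stabilize radical or cationic character at C1; the aryl group can delocalize such character from C3, through the C9-C5 double bond, but not from C1. It expected both bonds to be partly broken at the transition state.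

Now I turn to the calculation. The saddle point has a single imaginary frequency of 529i cm-1. I look into that mode. C1-C4 makes up 52% of the stretching of the two breaking bonds in the imaginary mode, and C3-C8 makes up 48% of the stretching of the two breaking bonds in the imaginary mode.

Next I take the bond at C1. The path carries C1-C4 at 1.57 Å at the reactant end of the path over to C1-C4 at 2.10 Å at the transition state. The forecast of 2.24 Å for C1-C4 came out 0.14 Å too long, which counts as a hit.

Then the bond at C3. Here the path runs from C3-C8 at 1.57 Å at the reactant end of the path to C3-C8 at 2.13 Å at the transition state. The forecast of 2.20 Å for C3-C8 came out 0.07 Å too long, which counts as a hit.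

Lengths are one measure. Bond orders are the next. The charges are IAO charges and the bond orders are of Wiberg's kind, in the IAO basis, at B3LYP-D3(BJ)/def2-SVP. The bond order of C1-C4 at the transition state, 0.47, and that of C3-C8, 0.44, are about the same. C1-C4 stands at 51% of its change in bond order at the transition state, and C3-C8 stands at 54% of its change in bond order. On average the two breaking bonds stand at 52% of their change in bond order.

So I come to the position of the saddle point. The blind forecast that the transition state would be early does not hold: the transition state is central. At the transition state, C3-C8 and C1-C4 are about equally far along, and along the path C3-C8 and C1-C4 change together. The path runs in one stage, with a synchronicity of 0.98 at the transition state.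

I go round the ring. Around C1 I find a bond order of 1.18 for C1-C6 at the transition state and a bond order of 1.17 for C1-C5. Around C3 I find a bond order of 1.18 for C2-C3 and a bond order of 1.23 for C3-C9. The two bonds drawn double in the reactant stand at a bond order of 1.46 for C6-C2 and a bond order of 1.59 for C9-C5. C8-C4 rises to a double bond. The departing pair of carbons has a bond order of 1.44 for C8-C4.

The energy is what remains. What follows is electronic energy at ωB97M-V/def2-TZVP on geometries from B3LYP-D3(BJ)/def2-SVP in the gas phase wherever nothing else is named, with each barrier counted from the reactant at its lowest located minimum. For the whole step the calculation gives a reaction energy in electronic energy between the separate, relaxed molecules of the two sides at ωB97M-V/def2-TZVP//B3LYP-D3(BJ)/def2-SVP in the gas phase that comes to 6.9 kcal/mol. The height of the saddle point is my final question. The step has a barrier of 36.7 kcal/mol in electronic energy above the reactant at its lowest located minimum at ωB97M-V/def2-TZVP//B3LYP-D3(BJ)/def2-SVP in the gas phase. The blind forecast of 31.0 kcal/mol for the barrier in electronic energy above the reactant at its lowest located minimum at ωB97M-V/def2-TZVP//B3LYP-D3(BJ)/def2-SVP in the gas phase came out 5.7 kcal/mol too low.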